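Problem as set. Take the step `[H]/[N:3]=[C:9](\N)[CH:4](C)[C:8](C)=O>>C[C:8](=O)[NH:3]/[C:9](N)=[CH:4]/C`, in which an acetyl group changes its point of attachment inside one molecule. How high is the barrier, and how long are C8-C4 and N3-C8 at the transition state? The convention for the answer: what follows is electronic energy at B3LYP-D3/TZVP in the gas phase wherever nothing else is named, with each barrier counted from the reactant as the data set optimised it on its own. The RGD1 data set gives the energies, at B3LYP-D3/TZVP; ours, on the set's geometries, are the bond orders and charges, at B3LYP-D3(BJ)/def2-SVP; the set assigned the saddle point to this reaction with a trained classifier, and it reports no path followed from it at a DFT level. The data set lists this step in the opposite direction: the side told here as the reactant is the one that it lists as the product, and the barrier told here is counted from the data set's own energies of the saddle point and of that side.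

Solution. Read the structures before anything else. In the reactant, C4 is a saturated carbon carrying a methyl group, the acetyl carbon C8 and the amidine carbon C9. C9 carries an amino group and is drawn with a double bond to N3, which bears one hydrogen. In the product, C8 sits on N3 and is part of an amide. C9 is now drawn with a double bond to C4 and a single bond to N3. So the bookkeeping has four entries. C8-C4 breaks. N3-C8 forms. N3-C9 drops to a single bond. C9-C4 rises to a double bond. No hydrogen changes its place, and the product side is one molecule.

What kind of transition state is this? The reacting atoms are C8, C4, C9 and N3, and they form a ring of four atoms.

Now the estimate from the structures alone. The forecaster reasoned that a ring this small should give poor orbital overlap, so that the barrier should be high for a thermal process in the gas phase. The forecaster thought that N3 would be a reasonable nucleophile and C8 an electrophilic carbonyl carbon. It reasoned that the amino group on C9 would push electron density toward N3. It also reasoned, mistakenly, that the methyl group on C4 would steady the carbanion-like character there; a methyl group is a weak donor and usually destabilises a carbanion. These presumed helps were expected to bring the barrier somewhat below the forecaster's round figure for an acyl shift across a small ring.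

For the climb the calculation gives a barrier of 47.5 kcal/mol in electronic energy at B3LYP-D3/TZVP in the gas phase (above the reactant as the data set optimised it on its own). On the barrier: the blind forecast of 38.0 kcal/mol for the barrier in electronic energy at B3LYP-D3/TZVP in the gas phase (above the reactant as the data set optimised it on its own) came out 9.5 kcal/mol too low. For the balance between the two sides the calculation gives a reaction energy of -2.0 kcal/mol in electronic energy at B3LYP-D3/TZVP in the gas phase (between the molecules of the two sides, each as the data set optimised it on its own). For the way back it gives a reverse barrier of 49.5 kcal/mol in electronic energy at B3LYP-D3/TZVP in the gas phase (above the product as the data set optimised it on its own).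

Next question: what does the four-membered ring look like at the saddle point? The forecaster expected both changing bonds to be stretched beyond normal single-bond lengths but partially bonded. It reasoned that the acyl centre would be tetrahedral-like. It expected the nitrogen contact to be the shorter of the two, since a bond to nitrogen should be intrinsically shorter than a carbon-carbon bond.

The calculated saddle point shows 2.06 Å for C8-C4 and 1.61 Å for N3-C8 at the transition state. On the breaking bond: the forecast of 2.15 Å for C8-C4 came out 0.09 Å too long, which counts as a hit. On the forming bond: the forecast of 1.95 Å for N3-C8 came out 0.34 Å too long.

How much bonding do these distances carry? A note on definitions for later use: the charges are IAO charges and the bond orders are of Wiberg's kind, in the IAO basis, at B3LYP-D3(BJ)/def2-SVP on the data set's geometries. The calculation gives a bond order of 0.44 for C8-C4 at the transition state and a bond order of 0.72 for N3-C8. As shares of the change between reactant and product: C8-C4 has made 55% of its change in bond order, and N3-C8 has made 63% of its change in bond order. On the position of the whole picture: the two forming and breaking bonds have made 59% of their change in bond order on average, and the saddle point is central.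

The two ring bonds that are kept need a look as well. For them the calculation gives a bond order of 1.36 for N3-C9 at the transition state and a bond order of 1.15 for C9-C4.

Last question: where does the charge sit in the ring? The calculation puts 0.41 e on C8, -0.38 e on N3 and -0.31 e on C4.

The answer: a barrier of 47.5 kcal/mol in electronic energy at B3LYP-D3/TZVP in the gas phase (above the reactant as the data set optimised it on its own); C8-C4 at 2.06 Å and N3-C8 at 1.61 Å at the transition state.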